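Two bonds have to change in `O=C([O-])c1ccc(/C=C\c2ccc3c(c2)no[n+]3[O-:4])cc1.C[CH2:7][Br:5]>>C[CH2:7][O:4][n+]1onc2cc(/C=C\c3ccc(C(=O)[O-])cc3)ccc21.[Br-:5]`: O4-C7 forms and C7-Br5 breaks. What can be read off the drawing? In the substrate, O4 is a negatively charged oxygen on a positively charged ring nitrogen. A second anionic oxygen sits in the carboxylate group, at the far end of the molecule, and it is untouched in the step as drawn. In the bromoethane, C7 is the methylene carbon that carries Br5. In the product, O4 bears the ethyl group, and bromide stands apart.

The step is a displacement of halide from an alkyl halide by an anion.

What has to be known before a height means anything? How high is the saddle point, in which kind of energy, and counted from which zero? One convention comes before any figure: gas-phase electronic energy is meant, measured from the separated molecules, where nothing else is named. A neural network potential named OrbMol v2 provided both geometries and energies. On those terms the saddle point carries a 32.4 kcal/mol barrier, in electronic energy, above the separate molecules. The barrier comes from one starting conformer.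

Is a bare electronic figure enough? A sceptic asks next what the thermal terms do to it, and how the soft vibrations are handled. The treatment of low modes after Grimme gives each vibration an entropy between that of a harmonic oscillator and that of a free rotor, the softer vibrations lying closer to the rotor, while zero-point energy and enthalpy stay harmonic. In free energy (298 K and 1 atm, low modes after Grimme), the barrier counted from the isolated molecules lies 12.2 kcal/mol higher than in electronic energy. The saddle point then stands at a 44.6 kcal/mol barrier, in free energy, above the separated molecules.

And what of the zero? Two partners offer a second one, once they have come into contact. Counting from the complex of the two partners instead of the isolated molecules puts 4.3 kcal/mol on the electronic barrier. The saddle point then carries a 36.7 kcal/mol barrier, in electronic energy, above the partners' complex. The free-energy counterpart is a 37.7 kcal/mol barrier, in free energy, above the partners' complex. The potential mimics ωB97M-V/def2-TZVPD.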